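Let us start at the one place that changes. We have an aldehyde whose carbonyl carbon carries a methylene group, and on that methylene carbon sits the group we vary: pentafluorophenyl, 3-fluorophenyl, 4-fluorophenyl, fluoro and 3,5-difluorophenyl. That gives us five members. The other partner stays fixed as the diene `C=CC(=C)C(F)(F)F`, four carbons in a row with two double bonds and a trifluoromethyl group on an inner carbon.

Let us draw one member in full, the pentafluorophenyl one: `FC(F)(F)[C:5]([CH:7]=[CH2:2])=[CH2:8].Fc1c(F)c(F)c(C[CH:6]=[O:4])c(F)c1F>>Fc1c(F)c(F)c(C[C@@H:6]2[CH2:2][CH:7]=[C:5](C(F)(F)F)[CH2:8][O:4]2)c(F)c1F`.

Now we read the labels. In the diene, C8 is doubly bonded to C5, C5 is singly bonded to C7, and C7 is doubly bonded to C2. The trifluoromethyl group sits on C5. In the aldehyde, C6 is doubly bonded to O4. The labels of the reacting atoms are shared by all five members, and we can use them throughout.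

What does the drawing ask of these atoms? Two new bonds form, C2-C6 and C8-O4. No bond is cut outright. C2-C7, C5-C8 and C6-O4 each drop to a single bond, and C7-C5 rises to a double bond. The product ring runs O4, C6, C2, C7, C5, C8 and back to O4, which makes six atoms. At the transition state the reacting atoms likewise form a ring of six atoms.

Where does the varied group sit relative to all this? It hangs on the methylene carbon bound to C6, outside the new ring, on the aldehyde side. The diene carries no varied group at all.

As drawn, the members fall into two kinds. In the fluoro member, `O=CCF`, a single fluorine sits directly on the methylene carbon. In the other four, an aryl ring sits there and the fluorines sit on that ring. Within this second kind, we can sort by place. The 3-fluorophenyl member, `O=CCc1cccc(F)c1`, has one fluorine meta to the methylene. The 3,5-difluorophenyl member, `O=CCc1cc(F)cc(F)c1`, has two, both meta. The 4-fluorophenyl member, `O=CCc1ccc(F)cc1`, has one, para. The pentafluorophenyl member, `O=CCc1c(F)c(F)c(F)c(F)c1F`, has fluorine on all five open ring carbons, and it alone has fluorine on the carbons next to the point of attachment.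

That leaves us with some open questions. How high is the barrier for each member? Do the two kinds, or the place of the fluorines, sort the barriers? And which other quantity changes from member to member along with the barrier?

We need a convention before any energy goes up. Unless something else is named, an energy here is an electronic energy at ωB97M-V/def2-TZVP on geometries from B3LYP-D3(BJ)/def2-SVP in the gas phase and a barrier is counted from the separated molecules. Each member's transition state is the exo one; the endo paths are not compared here.

Now the climb itself. In rising order of the barrier in electronic energy above the separated molecules at ωB97M-V/def2-TZVP//B3LYP-D3(BJ)/def2-SVP in the gas phase: the 3,5-difluorophenyl member, 22.7 kcal/mol, and the fluoro member, 22.7 kcal/mol, and the 4-fluorophenyl member, 23.0 kcal/mol, and the 3-fluorophenyl member, 23.1 kcal/mol, about the same; the pentafluorophenyl member, 25.2 kcal/mol. On the side of the board we note a range of 2.5 kcal/mol between the lowest and the highest value of the barrier in electronic energy above the separated molecules at ωB97M-V/def2-TZVP//B3LYP-D3(BJ)/def2-SVP in the gas phase in the series.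

Does the reaction energy move along with these barriers? We take the members in the order in which we named them. We write down a reaction energy for the pentafluorophenyl member of -31.3 kcal/mol in electronic energy between the separate, relaxed molecules of the two sides at ωB97M-V/def2-TZVP//B3LYP-D3(BJ)/def2-SVP in the gas phase. Beside it goes a reaction energy for the 3-fluorophenyl member of -30.9 kcal/mol in electronic energy between the separate, relaxed molecules of the two sides at ωB97M-V/def2-TZVP//B3LYP-D3(BJ)/def2-SVP in the gas phase. Then comes a reaction energy for the 4-fluorophenyl member of -30.9 kcal/mol in electronic energy between the separate, relaxed molecules of the two sides at ωB97M-V/def2-TZVP//B3LYP-D3(BJ)/def2-SVP in the gas phase. Next stands a reaction energy for the fluoro member of -32.2 kcal/mol in electronic energy between the separate, relaxed molecules of the two sides at ωB97M-V/def2-TZVP//B3LYP-D3(BJ)/def2-SVP in the gas phase. Under those we put a reaction energy for the 3,5-difluorophenyl member of -31.6 kcal/mol in electronic energy between the separate, relaxed molecules of the two sides at ωB97M-V/def2-TZVP//B3LYP-D3(BJ)/def2-SVP in the gas phase.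

Let us leave energies and look at a distance. How far apart are C2 and C6 at the saddle point? The optimised structures have C2-C6 measuring 2.11 Å at the transition state of the pentafluorophenyl member, C2-C6 measuring 2.08 Å at the transition state of the 3-fluorophenyl member and C2-C6 measuring 2.09 Å at the transition state of the 4-fluorophenyl member. The remaining two have C2-C6 measuring 2.08 Å at the transition state of the fluoro member and C2-C6 measuring 2.09 Å at the transition state of the 3,5-difluorophenyl member.

A distance is one measure of a forming bond, and bond order is another. By bond order is meant the Wiberg bond order in the IAO basis, at B3LYP-D3(BJ)/def2-SVP.

How far have the forming bonds come? Taking the two bonds one at a time, C2-C6 stands at 43% of its change in bond order at the transition state of the pentafluorophenyl member, and C8-O4 stands at 38% of its change in bond order. Next on the board, C2-C6 stands at 44% of its change in bond order at the transition state of the fluoro member, and C8-O4 stands at 37% of its change in bond order.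

Now we put all five members on one footing. On average the two forming bonds stand at 40% of their change in bond order at the transition state of the pentafluorophenyl member, and on average the two forming bonds stand at 42% of their change in bond order at the transition state of the 3-fluorophenyl member. Let us add that on average the two forming bonds stand at 41% of their change in bond order at the transition state of the 4-fluorophenyl member, and that on average the two forming bonds stand at 40% of their change in bond order at the transition state of the fluoro member. To these we add that on average the two forming bonds stand at 41% of their change in bond order at the transition state of the 3,5-difluorophenyl member.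

How evenly do the two forming bonds change? Here we have a synchronicity of 0.94 at the transition state of the pentafluorophenyl member and a synchronicity of 0.92 at the transition state of the 3-fluorophenyl member. Beside them stand a synchronicity of 0.92 at the transition state of the 4-fluorophenyl member, a synchronicity of 0.92 at the transition state of the fluoro member and a synchronicity of 0.92 at the transition state of the 3,5-difluorophenyl member.

Where along the path does the saddle point lie? The transition state is central in all five members.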